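`C/[C:7]([C:5](=[O:4])[C:2](N)=O)=[CH:1]\N`

Let us start with the bonds. C2-C1 forms and C5-C2 breaks, and those are the only two connections that are redrawn between `C/[C:7]([C:5](=[O:4])[C:2](N)=O)=[CH:1]\N` and `C[C:7](=[C:5]=[O:4])[C@@H:1](N)[C:2](N)=O`. So the amide carbon C2, with everything it carries, leaves the ketone carbon C5 and ends up on C1, the alkene carbon that bears the amino group.

Now we follow what that does to the atoms in between. C7-C1 drops to a single bond, and C1 becomes a stereocentre with four different neighbours. C5-C7 rises to a double bond. C5 keeps its oxygen O4, so in the product C7, C5 and O4 stand in a row with two double bonds meeting at C5. At the saddle point C2, C5, C7 and C1 make up a four-membered ring of reacting atoms, and the bond from C5 to O4 lies outside that ring.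

The saddle point and the minima on both sides of it were optimised at B3LYP-D3(BJ)/def2-SVP; each other level is a single point on those structures.

What do we want to know? How high is the climb for moving C2 across, and how does that figure differ when the level is exchanged?

Before any energy goes on the board we fix the convention: energies are given in electronic energy at B3LYP-D3(BJ)/def2-SVP in the gas phase, unless something else is named, and a barrier is counted from the minimum at the reactant end of the path.

We take the shifts in turn, starting by leaving off the dispersion term. In the calculation, going from B3LYP-D3(BJ)/def2-SVP to B3LYP/def2-SVP//B3LYP-D3(BJ)/def2-SVP, in electronic energy in the gas phase, moves the barrier, counted from the minimum at the reactant end of the path, by 0.5 kcal/mol, which counts as about the same.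

Next we change both the functional and the basis set. Here going from B3LYP-D3(BJ)/def2-SVP to M06-2X/def2-TZVP//B3LYP-D3(BJ)/def2-SVP, in electronic energy in the gas phase, moves the barrier, counted from the minimum at the reactant end of the path, by 1.0 kcal/mol, which counts as about the same.

For the remaining level, going from B3LYP-D3(BJ)/def2-SVP to ωB97M-V/def2-TZVP//B3LYP-D3(BJ)/def2-SVP, in electronic energy in the gas phase, moves the barrier, counted from the minimum at the reactant end of the path, by 0.3 kcal/mol, which counts as about the same.

Now the barriers themselves, written in one line across the board: with the saddle point and the minima on both sides kept as optimised at B3LYP-D3(BJ)/def2-SVP, the barrier in electronic energy above the minimum at the reactant end of the path in the gas phase comes to 71.6 kcal/mol at B3LYP-D3(BJ)/def2-SVP, 72.1 kcal/mol at B3LYP/def2-SVP, 72.6 kcal/mol at M06-2X/def2-TZVP and 71.9 kcal/mol at ωB97M-V/def2-TZVP.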